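In the step `[CH:7]#[N+:1][CH2-:2].COC[C:9]#[CH:3]>>COC[C:9]1=[CH:3][CH:7]=[N:1][CH2:2]1`, do the two new bonds stand on equal terms at the saddle point? The step drawn here, read from left to right, is a 1,3-dipolar cycloaddition of a nitrile ylide to an alkyne. Partner A is `[CH:7]#[N+:1][CH2-:2]`, which bears N1, C2 and C7, and partner B is `[CH:3]#[C:9]COC`, which bears C3 and C9.

Partner A is a three-atom chain. C7 carries one hydrogen and is joined by a triple bond to N1, which bears the formal positive charge; N1 is joined in turn to C2, a methylene end with the formal negative charge. Partner B has a triple bond between C3 and C9. C3 carries one hydrogen, and C9 carries the methoxymethyl group. Two bonds form, C7-C3 and C2-C9, and none breaks. The product holds a five-membered ring with one nitrogen in it. C3-C9 is drawn as a triple bond in partner B and as a double bond in the product, and N1-C7 likewise goes from triple to double, while N1-C2 is drawn single on both sides. The two new bonds differ in what they join: C7-C3 links two carbons that each carry one hydrogen, and C2-C9 links the methylene end to the carbon with the side chain. Does this difference show at the saddle point? How far apart are the reacting atoms there, and where does that point lie between the two ends of the path?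

The optimised structure is a saddle point with a single imaginary frequency of 387i cm-1, and it has C7-C3 at 2.41 Å and C2-C9 at 2.51 Å at the transition state. The product end of the path has C7-C3 at 1.47 Å at the product end of the path and C2-C9 at 1.51 Å. How much bonding exists at the saddle point? Here charges are IAO charges and bond orders are Wiberg bond orders in the IAO basis, at B3LYP-D3(BJ)/def2-SVP. The structure has a C7-C3 bond order of 0.23 at the transition state and a C2-C9 bond order of 0.20. C7-C3 stands at 20% of its change in bond order, and C2-C9 stands at 19% of its change in bond order. C7-C3 and C2-C9 are about equally far along at the transition state, with a synchronicity of 0.99 at the transition state. The saddle point is early, and the path runs in one stage. What of two of the bonds within the partners? The same structure has a C3-C9 bond order of 2.63 at the transition state and an N1-C2 bond order of 1.48.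

Which pairing of frontier orbitals lies closer? Two pairings exist, and the gap from the HOMO of partner B to the LUMO of partner A at B3LYP-D3(BJ)/def2-SVP, 6.9 eV, is larger than the gap from the HOMO of partner A to the LUMO of partner B at B3LYP-D3(BJ)/def2-SVP, 6.3 eV.

How high is the climb to the saddle point? For the energies, unless something else is named, an energy here is an electronic energy at B3LYP-D3(BJ)/def2-TZVP on geometries from B3LYP-D3(BJ)/def2-SVP in the gas phase and a barrier is counted from the complex of the two partners. The calculation gives a barrier of 10.2 kcal/mol in electronic energy above the complex of the two partners at B3LYP-D3(BJ)/def2-TZVP//B3LYP-D3(BJ)/def2-SVP in the gas phase. What does it cost to bend each partner into shape? In the calculation, the electronic distortion energy of partner A at B3LYP-D3(BJ)/def2-SVP in the gas phase, 9.7 kcal/mol, is larger than that of partner B, 6.1 kcal/mol. The 9.7 kcal/mol of electronic energy to distort partner A, the 6.1 kcal/mol of electronic energy to distort partner B and the electronic interaction energy of -10.4 kcal/mol between them add up to the barrier of 5.4 kcal/mol in electronic energy above the separated molecules at B3LYP-D3(BJ)/def2-SVP in the gas phase. Where does the step end? The path closes with a reaction energy that comes to -84.5 kcal/mol in electronic energy between the minima at the two ends of the path at B3LYP-D3(BJ)/def2-TZVP//B3LYP-D3(BJ)/def2-SVP in the gas phase. On the same geometries the more reliable ωB97M-V/def2-TZVP gives this step a reaction energy of -92.5 kcal/mol.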